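The forecaster could see the structures, the bonds that change, the level and the medium. It could see no number from the calculation. The reaction as drawn is `c1(nc([c:2](c(n1)OC)[O-:3])OC)N1C(CCC1=O)=O.c1(ccc(cc1)F)[CH2:1][Br:9]>>c1c(F)ccc(c1)[CH2:1][O:3][c:2]1c(nc(N2C(=O)CCC2=O)nc1OC)OC.[Br-:9]`.

In kind, the step is a displacement of halide from an alkyl halide by an aryloxide.

The substrate has a six-membered ring with two ring nitrogens. In the substrate O3 is bonded to C2 and carries the negative charge. The two ring carbons next to C2 each carry a methoxy group, and the carbon between the ring nitrogens carries the succinimide group. In the fluorobenzyl bromide C1 is the methylene carbon, bonded to Br9 and to the fluorinated ring. O3-C1 forms and C1-Br9 breaks.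

How high should the barrier be? The forecaster reasoned that the oxide should be a weak nucleophile, because its charge should spread into the electron-poor diazine ring. It reasoned that the succinimide group should withdraw charge as well. The forecaster expected this to raise the barrier above that of a simple phenoxide. The forecaster judged that the aromatic ring should help at the benzylic carbon, and that bromide should be an excellent leaving group. From this balance the forecaster inferred a single figure for the barrier.

How long should the two changing bonds be at the transition state? The forecaster reasoned that the step should release energy, because bromide should be a more stabilised anion than this oxide. It expected a transition state somewhat early to central, and a loose one. The carbon-bromine bond should then be stretched, and the forming carbon-oxygen bond should be long. The forecaster concluded with a length for each.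

How high is the barrier in the calculation? A neural network potential named OrbMol v2 supplied both geometries and energies. Numbers mean gas-phase electronic energy, counted from the complex of both partners, save where noted. The calculation finds a 12.0 kcal/mol barrier for this step. The blind guess of 14.0 kcal/mol for the barrier lay 2.0 kcal/mol too high. The path was traced from one initial conformer.

What do the bonds look like at the saddle point? GFN2-xTB yielded the Wiberg bond orders and the charges. The saddle point has an O3-C1 bond order of 0.26 at the saddle point and a C1-Br9 bond order of 0.49. Beside them stands a C2-O3 bond order of 1.33. The same structure shows an angle O3-C1-Br9 of 165° at the transition state.

What of the new bond to oxygen? The product has O3-C1 at 1.45 Å at the path's end. The optimised saddle point shows O3-C1 measuring 2.10 Å at the saddle. The guess of 2.02 Å for O3-C1 was 0.08 Å too short.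

And the bond to bromine? The reactant has C1-Br9 at 1.99 Å at the reactant end, and the saddle point has C1-Br9 measuring 2.47 Å at the saddle point. The guess of 2.38 Å for C1-Br9 turned out 0.09 Å too short. The potential was fitted to ωB97M-V with def2-TZVPD.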